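Look at the two molecules with me before any energy comes in. The diene `Br/[CH:1]=[CH:9]/[CH:5]=[CH2:3]` carries a bromine on C1, while its other end, C3, is a plain methylene. The partner `CC(=O)/[CH:4]=[CH:7]/Cl` has an acetyl group on C4 and a chlorine on C7. What must happen for these two to give `CC(=O)[C@H:4]1[CH2:3][CH:5]=[CH:9][C@@H:1](Br)[C@@H:7]1Cl`? Two new bonds: C3-C4 forms and C1-C7 forms. You can also read the remaining changes off the drawings. C3-C5 drops to a single bond, C9-C1 drops to a single bond and C4-C7 drops to a single bond, while C5-C9 rises to a double bond. The product as drawn is a cyclohexene that bears the acetyl group, the chlorine and the bromine on three neighbouring carbons.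

What does the saddle point look like? There the reacting atoms form a ring of six, the diene is s-cis and the approach is endo. This geometry, and the minima on both sides of it, were optimised at B3LYP-D3(BJ)/def2-SVP; every other level is a single point on those same structures.

Now the questions you need to ask of any barrier you meet. How high is it here, and how does the number differ when another level is put on these structures? A convention comes before the numbers: barriers are counted from the separated molecules; unless something else is named they are given in electronic energy, in the gas phase, at B3LYP-D3(BJ)/def2-SVP.

Take the shifts one level at a time, beginning with the same functional family. Set against B3LYP-D3(BJ)/def2-SVP, B3LYP/6-31G(d)//B3LYP-D3(BJ)/def2-SVP raises the barrier, counted from the separated molecules, by 13.0 kcal/mol, both in electronic energy in the gas phase (this shift includes the effect of dropping the dispersion correction). What about keeping the geometry's own method with another basis set? Set against B3LYP-D3(BJ)/def2-SVP, B3LYP-D3(BJ)/def2-TZVP//B3LYP-D3(BJ)/def2-SVP raises the barrier, counted from the separated molecules, by 4.1 kcal/mol, both in electronic energy in the gas phase. Next in line, set against B3LYP-D3(BJ)/def2-SVP, M06-2X/def2-TZVP//B3LYP-D3(BJ)/def2-SVP raises the barrier, counted from the separated molecules, by 5.9 kcal/mol, both in electronic energy in the gas phase. Then, set against B3LYP-D3(BJ)/def2-SVP, PBE0-D3(BJ)/def2-TZVP//B3LYP-D3(BJ)/def2-SVP raises the barrier, counted from the separated molecules, by 1.9 kcal/mol, both in electronic energy in the gas phase. And to close the list, set against B3LYP-D3(BJ)/def2-SVP, ωB97M-V/def2-TZVP//B3LYP-D3(BJ)/def2-SVP raises the barrier, counted from the separated molecules, by 6.4 kcal/mol, both in electronic energy in the gas phase.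

And the barriers themselves? You can now set them side by side: with the saddle point and the minima on both sides kept as optimised at B3LYP-D3(BJ)/def2-SVP, the barrier in electronic energy above the separated molecules in the gas phase comes to 11.2 kcal/mol at B3LYP-D3(BJ)/def2-SVP, 24.2 kcal/mol at B3LYP/6-31G(d), 15.3 kcal/mol at B3LYP-D3(BJ)/def2-TZVP, 17.1 kcal/mol at M06-2X/def2-TZVP, 13.0 kcal/mol at PBE0-D3(BJ)/def2-TZVP and 17.6 kcal/mol at ωB97M-V/def2-TZVP.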